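`C[C:6](C)=[C:3](N)[CH3:9].C[C:7](C)=[CH2:5]`

I begin with the bonds. C9-H9 breaks. C5-H9 forms, and C6-C7 forms. That is one bond broken and two bonds made.

Now the molecules. One is `C[C:6](C)=[C:3](N)[CH3:9]`. Its methyl carbon C9 carries H9 and is attached to C3. C3 bears the amino group and is drawn with a double bond to C6. C6 holds two methyl groups. The other molecule is `C[C:7](C)=[CH2:5]`. Its methylene end is C5. C7 holds two methyl groups.

I follow the hydrogen. H9 leaves C9 and ends on C5, which becomes a methyl group. C7 joins C6. Meanwhile C6-C3 drops to a single bond, C7-C5 drops to a single bond, and C3-C9 rises to a double bond. The product is `C[C:7](C)([CH3:5])[C:6](C)(C)[C:3](N)=[CH2:9]`. In it C6 and C7 are both joined to four carbon atoms, and C9 is a methylene end.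

I count the reacting atoms: H9, C9, C3, C6, C7, C5. At the saddle point they form a ring of six atoms.

The saddle point and the minima on both sides were optimised at B3LYP-D3(BJ)/def2-SVP. All other levels are single points on those geometries. I need a convention for the energies: what follows is electronic energy at B3LYP-D3(BJ)/def2-SVP in the gas phase wherever nothing else is named, with each barrier counted from the separated molecules.

My questions are these. How high is the barrier at the geometry's own level? What does the dispersion term do to it? What does each other level do to it?

I take the dispersion term to start with: at B3LYP-D3(BJ)/def2-SVP, in electronic energy, the D3(BJ) dispersion term lowers the barrier, counted from the separated molecules, by 11.8 kcal/mol.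

Next level: going from B3LYP-D3(BJ)/def2-SVP to M06-2X/def2-TZVP//B3LYP-D3(BJ)/def2-SVP, in electronic energy in the gas phase, raises the barrier, counted from the separated molecules, by 7.5 kcal/mol.

And the one remaining: going from B3LYP-D3(BJ)/def2-SVP to ωB97M-V/def2-TZVP//B3LYP-D3(BJ)/def2-SVP, in electronic energy in the gas phase, raises the barrier, counted from the separated molecules, by 8.8 kcal/mol.

Now the barriers themselves, in one line. For this transfer of H9 with its new carbon-carbon bond, the barrier in electronic energy above the separated molecules in the gas phase, always with the saddle point and the minima on both sides as optimised at B3LYP-D3(BJ)/def2-SVP, comes to 31.4 kcal/mol at B3LYP-D3(BJ)/def2-SVP, 43.2 kcal/mol at B3LYP/def2-SVP, 38.9 kcal/mol at M06-2X/def2-TZVP and 40.2 kcal/mol at ωB97M-V/def2-TZVP.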